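Let us begin with what the forecaster has on the board: two structures, the list of bonds that change, the level and the medium. It has no number of the calculation in front of it, neither an energy nor a distance. We write the step the same way: `C=[C:1]=[N:4][CH:6](NC)[CH2:3]N>>C=[C:1](/[N:4]=[CH:6]/NC)[CH2:3]N`. Take the left side slowly. C1 is the middle atom of a cumulated unit, doubly bonded to a terminal methylene carbon on one side and to N4 on the other. N4 is joined to C6, a saturated carbon that carries a methylamino group and C3. C3 is a methylene carbon with an amino group on it. On the right side, C3 is bonded to C1, and N4 is doubly bonded to C6. So C3-C6 breaks, C3-C1 forms, C6-N4 rises to a double bond and C1-N4 drops to a single bond. N4 stays attached to both C1 and C6. The reacting atoms C1, N4, C6 and C3 form a ring of four atoms at the transition state, and C3 moves across that ring from C6 to C1.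

What can one reason from the drawing alone? The forecaster reasoned that C1 would be strongly electrophilic and would welcome the electron pair of the breaking bond. It reasoned that the lone pair of the methylamino group should support the positive character growing on C6. The forecaster argued that poor orbital alignment in a four-membered ring would still exact a price, and that the help from C6 would only reduce that price. The forecaster judged that both partial bonds would stay stretched to a comparable degree in the constrained ring, and that the transition state should be central. For the distances the forecaster expected C3-C1 to be the longer partial bond and C3-C6 the shorter one.

Now we turn to the calculation, and we take the geometry of the saddle point to begin with. The optimised saddle point has a single imaginary frequency of 684i cm-1, and the path has a single stage. Let us look at what moves in that mode. Of the stretching of the two forming and breaking bonds in the imaginary mode, C3-C1 makes up 56%. In the same mode, of the stretching of the two forming and breaking bonds in the imaginary mode, C3-C6 makes up 44%.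

Let us watch the bond that is leaving. The reactant has a C3-C6 distance of 1.53 Å at the reactant end of the path. At the saddle point we find a C3-C6 distance of 2.28 Å at the transition state. The forecast of 2.05 Å for C3-C6 was 0.23 Å too short. Now the other side of the ring. The optimised product has a C3-C1 distance of 1.52 Å at the product end of the path. Back at the saddle point we find a C3-C1 distance of 2.39 Å at the transition state. The forecast of 2.25 Å for C3-C1 was 0.14 Å too short, which counts as a hit.

Distances are one view of the ring, and we can also ask about the bonds themselves. Bond orders are Wiberg bond orders in the IAO basis and charges are IAO charges, at B3LYP-D3(BJ)/def2-SVP. At the saddle point the two bonds to C3 show C3-C1 with a bond order of 0.31 at the transition state and C3-C6 with a bond order of 0.34. The two ring bonds to N4 show C6-N4 with a bond order of 1.17 and C1-N4 with a bond order of 1.68. Measured between the two ends of the path, C3-C1 has made 31% of its change in bond order, and C3-C6 has made 65% of its change in bond order. C3-C6 is further along than C3-C1 at the transition state. On average the two forming and breaking bonds stand at 48% of their change in bond order at the transition state, alongside a synchronicity of 0.64 at the transition state. On the look of the saddle point, the blind forecast that the transition state would be central holds: the saddle point is central.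

We can also follow the carbon that travels. The reactant end has a charge of -0.14 e on C3 at the reactant end of the path, and the saddle point has a charge of -0.33 e on C3 at the transition state.

That leaves the energy, and we fix the convention here: barriers are counted from the minimum at the reactant end of the path; unless something else is named they are given in electronic energy, in the gas phase, at ωB97M-V/def2-TZVP//B3LYP-D3(BJ)/def2-SVP. How far does the whole step go? The two ends of the path come with a -18.1 kcal/mol reaction energy in electronic energy between the minima at the two ends of the path at ωB97M-V/def2-TZVP//B3LYP-D3(BJ)/def2-SVP in the gas phase. And how high is the climb to the saddle point? The barrier in electronic energy above the minimum at the reactant end of the path in the gas phase, always with the saddle point and the minima on both sides as optimised at B3LYP-D3(BJ)/def2-SVP, comes to 70.0 kcal/mol at B3LYP-D3(BJ)/def2-SVP, 77.4 kcal/mol at M06-2X/def2-TZVP and 76.7 kcal/mol at ωB97M-V/def2-TZVP. The blind forecast of 38.0 kcal/mol for the barrier in electronic energy above the minimum at the reactant end of the path at ωB97M-V/def2-TZVP//B3LYP-D3(BJ)/def2-SVP in the gas phase was 38.7 kcal/mol too low.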